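Two bonds have to be made in `COC(=O)C[N+:5](=[CH2:1])[O-:6].COC[N:9]=[CH2:2]>>COC[N:9]1[O:6][N:5](CC(=O)OC)[CH2:1][CH2:2]1`: C1-C2 and O6-N9. What else does the drawing demand, ahead of any number? C1 is a methylene carbon double-bonded to N5. N5 carries a positive formal charge, the oxygen O6 with its negative formal charge, and a methylene group bearing the ester group. C2 is the methylene carbon of the second molecule, double-bonded to N9, and N9 bears the methoxymethyl group. C1-N5 drops to a single bond. C2-N9 drops to a single bond. The product is a five-membered ring of N9, O6, N5, C1 and C2, with no formal charge left on N5 or O6. The step drawn here, read from left to right, is a 1,3-dipolar cycloaddition of a nitrone to an imine. This way round is one of two ways in which these two partners could add; calculation alone does not settle which way such partners take in an experiment.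

What has to be known next is where any number comes from. The saddle point in the calculation is endo, and it and the minima on both sides were optimised at B3LYP-D3(BJ)/def2-SVP; the other levels here are single points on those geometries. Three questions stay open. How high is the barrier at the geometry's own level? What do the other levels give on those same structures? And how large is each difference?

A barrier means little until its terms are fixed: the level is B3LYP-D3(BJ)/def2-SVP in the gas phase, the energies are given in electronic energy and a barrier is counted from the separated molecules, unless something else is named. The optimised structures yield a 10.9 kcal/mol barrier in electronic energy above the separated molecules at B3LYP-D3(BJ)/def2-SVP in the gas phase. Does another level return that figure? One single point brings a 14.6 kcal/mol barrier in electronic energy above the separated molecules at M06-2X/6-31G(d)//B3LYP-D3(BJ)/def2-SVP in the gas phase. The other single point comes to a 9.0 kcal/mol barrier in electronic energy above the separated molecules at PBE0-D3(BJ)/def2-SVP//B3LYP-D3(BJ)/def2-SVP in the gas phase.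

A sceptic also asks about the two ends of the step, the separate reactants against the product. Here the calculation has a reaction energy of -4.7 kcal/mol in electronic energy between the separate, relaxed molecules of the two sides at B3LYP-D3(BJ)/def2-SVP in the gas phase. Next comes a reaction energy of -13.3 kcal/mol in electronic energy between the separate, relaxed molecules of the two sides at M06-2X/6-31G(d)//B3LYP-D3(BJ)/def2-SVP in the gas phase. The remaining single point supplies a reaction energy of -11.2 kcal/mol in electronic energy between the separate, relaxed molecules of the two sides at PBE0-D3(BJ)/def2-SVP//B3LYP-D3(BJ)/def2-SVP in the gas phase.

That leaves the size and direction of each difference in the barrier, taken in the same order of levels. Set against B3LYP-D3(BJ)/def2-SVP, M06-2X/6-31G(d)//B3LYP-D3(BJ)/def2-SVP raises the barrier, counted from the separated molecules, by 3.7 kcal/mol; both barriers are in electronic energy in the gas phase. And the remaining level, on the same structures? Set against B3LYP-D3(BJ)/def2-SVP, PBE0-D3(BJ)/def2-SVP//B3LYP-D3(BJ)/def2-SVP lowers the barrier, counted from the separated molecules, by 1.9 kcal/mol; both barriers are in electronic energy in the gas phase. Outside that comparison, for steps of this kind the more reliable ωB97M-V/def2-TZVP puts the reaction energy about 6 kcal/mol higher than M06-2X/6-31G(d) does, which would make it about -7 kcal/mol for this step. ωB97M-V/def2-TZVP also gives this step a barrier of 19.7 kcal/mol, though it may overshoot there.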